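`CC(=O)c1ccc([C:8]([N-:3][N+:2]#[C:1]C)=[O:4])cc1`

Bonds to make and break, by label: C1-O4 has to be made, while N3-C8, C1-N2 and C8-O4 each change order, all in `CC(=O)c1ccc([C:8]([N-:3][N+:2]#[C:1]C)=[O:4])cc1>>CC(=O)c1ccc(-[c:8]2[n:3][n:2][c:1](C)[o:4]2)cc1`. The step drawn here, read from left to right, is a ring closure of an N-acyl nitrile imine to a 1,3,4-oxadiazole.

Note to self on the reactant: it is an open chain. Reading along it, there is a methyl group on C1, C1 triple-bonded to N2, N2 singly bonded to N3, N3 singly bonded to C8, and C8 double-bonded to O4. N2 carries the formal positive charge and N3 the formal negative charge, on adjacent atoms. C8 is the carbonyl carbon of an acyl group, and its remaining substituent is a benzene ring. That ring has an acetyl group para to C8. The acetyl carbonyl is a second carbonyl in the molecule, a bystander as drawn: none of its atoms carries a label, and none of its bonds changes. The same goes for the methyl group on C1.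

Now the changes. O4, the acyl oxygen, and C1 sit at the two ends of the reacting chain, and C1-O4 forms between them. C8-O4 drops to a single bond. N3-C8 rises to a double bond. C1-N2 is drawn triple in the reactant and double in the Kekulé form of the product. Nothing leaves, and reactant and product are isomers. The product is a neutral five-membered ring holding one oxygen and two adjacent nitrogens, with the methyl group on one of its carbons and the acetyl-bearing benzene ring on the other.

In this class one molecule passes through the saddle point; level, geometries and harmonic frequencies: B3LYP-D3(BJ)/def2-SVP, gas phase; both barriers count from the reactant at its lowest located minimum. Added here is the change in zero-point energy, the energy that a molecule's vibrations keep even at absolute zero. In electronic energy 7.1 kcal/mol, with zero-point energy 6.6 kcal/mol: this reaction's correction comes to -0.5 kcal/mol. 97 reactions of the class are counted: their median correction is -0.4 kcal/mol, and four of five run from -0.5 kcal/mol to -0.3 kcal/mol. Taking 0.4 kcal/mol off the electronic barrier of each of these reactions gave the one with zero-point energy to within 0.1 kcal/mol in at least four cases in five: the margin to keep. What the median correction gives here, 6.7 kcal/mol, misses the computed 6.6 kcal/mol by 0.1 kcal/mol: inside the margin.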